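`O=C(C1CC[C:6](=[O+:9][O-:1])CC1)C(F)(F)F`

Here are the bonds to be made or changed, C6-O1 and C6-O9, in the step you have in front of you: `O=C(C1CC[C:6](=[O+:9][O-:1])CC1)C(F)(F)F>>O=C(C1CC[C:6]2(CC1)[O:9][O:1]2)C(F)(F)F`. As drawn, from left to right, this step is a closure of a carbonyl oxide to a dioxirane.

What do you have on the left? You have a six-membered carbon ring with two substituents on opposite ring carbons. One of them is a ketone carbonyl whose far side carries the trifluoromethyl group. The other is the carbonyl oxide unit, and that is where the labels sit: C6 is a ring carbon at one end of the chain, O1 is the oxygen at the other end, and O9 stands between them. Which formal charges do you see there? O9 carries the plus charge and O1 the minus charge.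

Now, what is new on the right? C6-O1 forms, and it closes a ring. C6-O9 drops to a single bond. Does anything break? As drawn, no bond breaks.

And what is the molecule on the right? It is a dioxirane, a three-membered ring of one carbon and two oxygens. That ring shares its carbon with the six-membered ring, so the product is a spiro compound. C6 has three neighbours on the left and four on the right, and O9 and O1 carry no formal charge on the right.

Geometries, harmonic frequencies and energies are all computed at B3LYP-D3(BJ)/def2-SVP in the gas phase; both reaction energies are taken between the reactant and the product, each at its lowest located minimum, the reactant side's energy being taken off the product side's; in this class one molecule becomes another. In electronic energy the reaction energy is -22.2 kcal/mol, with zero-point energy -21.2 kcal/mol: this step's correction comes to +1.0 kcal/mol. With the count of molecules unchanged no vibration is won from free motion or lost to it; each vibration holds zero-point energy even at absolute zero, and the correction comes from how stiff the vibrations are on either side. Whatever the class, over 17,607 computed steps in which one molecule becomes another, the largest with 26 non-hydrogen atoms, the median correction is 0.0 kcal/mol, four in five from -0.9 kcal/mol to +1.9 kcal/mol; for any such step of a class not counted here the rule by the count of molecules lets the electronic reaction energy stand as the estimate; margin 1.9 kcal/mol. For the 32 steps counted in this class alone the correction has a median of +0.6 kcal/mol and spans +0.3 kcal/mol to +0.8 kcal/mol in four cases of five; the step told here stands over that range. For a further step of the class: add 0.6 kcal/mol to its electronic reaction energy to obtain the one with zero-point energy; margin 0.3 kcal/mol (how far that range reaches from its median: at least four in five of the counted steps stay within that margin); both margins are on the correction between the two kinds of energy, neither on the level's own error. This step by the count of molecules: -22.2 kcal/mol unchanged, against -21.2 kcal/mol from the calculation, a gap of 1.0 kcal/mol, inside the count's margin of 1.9 kcal/mol. With the class known, -22.2 kcal/mol plus 0.6 kcal/mol comes to -21.6 kcal/mol, which leaves 0.4 kcal/mol to the computed -21.2 kcal/mol, outside the class's margin of 0.3 kcal/mol; here the class's rule comes nearer.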